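The bonds to make and break stand in the labels of `C[Si](C)(C)Oc1cccc[n:9]1.[CH2:7]1[O:8][O:3]1>>C[Si](C)(C)Oc1cccc[n+:9]1[O-:8].[CH2:7]=[O:3]`: N9-O8 forms, while O8-O3 and O8-C7 break. The step drawn here, read from left to right, is an oxidation of a pyridine at nitrogen to its N-oxide by a dioxirane. The pyridine is a six-membered ring of five carbons and one nitrogen. That ring nitrogen carries the label N9 and has no substituent on the left side of the drawing. One of the two ring carbons bonded to N9 bears an oxygen, and that oxygen is bonded to a silicon with three methyl groups, making a trimethylsilyl ether. The other ring carbon bonded to N9 bears a hydrogen. The dioxirane is a three-membered ring of one carbon and two oxygens. Its carbon is C7, a methylene group with two hydrogens. Its oxygens are O8 and O3, each bonded to C7 and to one another. O8 passes from that ring to N9. On the product side, one molecule is the pyridine with O8 as a new substituent on N9, drawn with a formal plus charge on N9 and a formal minus charge on O8. The other is formaldehyde, made up of C7, its two hydrogens and O3. O3-C7 rises to a double bond. All energies are electronic energies in the gas phase; the geometries come from B3LYP-D3(BJ)/def2-SVP and stay the same at both levels; by reaction energy is meant the difference between the separate, relaxed molecules of the two sides. For this step the calculation gives a reaction energy of -32.4 kcal/mol at B3LYP-D3(BJ)/def2-SVP and of -25.2 kcal/mol at ωB97M-V/def2-TZVP; the shift is +7.2 kcal/mol. In this class, with 36 steps counted, the median shift is +6.8 kcal/mol, with eight of ten between +6.2 kcal/mol and +7.7 kcal/mol; not among those counted, this step lies inside that span. On a further step of the class, its reaction energy at B3LYP-D3(BJ)/def2-SVP plus 6.8 kcal/mol stands for the one at ωB97M-V/def2-TZVP, allowing 0.9 kcal/mol (how far that span reaches from its median); the margin tells how well the one level can stand in for the other in this class, not how accurate either is. Applied to this step, the rule turns -32.4 kcal/mol into -25.6 kcal/mol (plus 6.8 kcal/mol), where ωB97M-V/def2-TZVP gives -25.2 kcal/mol, a gap of 0.4 kcal/mol, inside the margin; taken over unchanged, the value at B3LYP-D3(BJ)/def2-SVP would lie 7.2 kcal/mol from the one at ωB97M-V/def2-TZVP.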